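`COB(OC)[C@H]1[C@H](C)[C@@H:7]2[N:8]=[N:6][C@@:5]1(C)[N:2]=[N:4]2`

A: Look at the drawing. C5 and C7 are the bridgeheads of a bicycle. C5 carries a methyl group, C7 a hydrogen. Two bridges of two nitrogens link them, N2 with N4 and N6 with N8. The third bridge is made of two carbons: the one bound to C5 bears the dimethoxyboryl group, and the one bound to C7 bears a methyl group.

B: And the change as drawn?

A: The step runs `COB(OC)[C@H]1[C@H](C)[C@@H:7]2[N:8]=[N:6][C@@:5]1(C)[N:2]=[N:4]2>>COB(OC)[C@H]1[C@H](C)[CH:7]=[N:8][N:6]=[C:5]1C.[N:4]#[N:2]`.

B: Which bonds does that touch?

A: C5-N2 breaks and N4-C7 breaks, and N2 and N4 leave as dinitrogen. C5-N6 gains double-bond character, C7-N8 gains double-bond character, N2-N4 rises to a triple bond, and N8-N6 drops to a single bond. The product ring keeps six atoms.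

A: As drawn, from left to right, this step is a retro-Diels-Alder loss of dinitrogen from the bicyclic adduct of an azine and an alkene.

B: Then the open points. How high is the saddle point, and from where is that height counted? What do other levels give on the same geometries? Where does the step end?

A: Convention first: the level is ωB97M-V/def2-TZVP//B3LYP-D3(BJ)/def2-SVP in the gas phase and the energies are given in electronic energy, unless something else is named; a barrier is counted from the reactant at its lowest located minimum. The loss of dinitrogen costs a 13.4 kcal/mol barrier in electronic energy above the reactant at its lowest located minimum at ωB97M-V/def2-TZVP//B3LYP-D3(BJ)/def2-SVP in the gas phase.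

B: Is the minimum at the reactant end of the path a starting point of its own?

A: Yes, and from it the calculation finds a 13.4 kcal/mol barrier in electronic energy above the minimum at the reactant end of the path at ωB97M-V/def2-TZVP//B3LYP-D3(BJ)/def2-SVP in the gas phase.

B: Keep those geometries and change the method. What comes out?

A: The barrier in electronic energy above the reactant at its lowest located minimum in the gas phase, always with the saddle point and the minima on both sides as optimised at B3LYP-D3(BJ)/def2-SVP, comes to 10.6 kcal/mol at B3LYP-D3(BJ)/def2-SVP, 14.1 kcal/mol at PBE0-D3(BJ)/def2-SVP, 13.8 kcal/mol at ωB97X-D/6-311+G(d,p) and 13.4 kcal/mol at ωB97M-V/def2-TZVP.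

B: And each shift against the level of the geometries?

A: Set against B3LYP-D3(BJ)/def2-SVP, PBE0-D3(BJ)/def2-SVP//B3LYP-D3(BJ)/def2-SVP raises the barrier, counted from the reactant at its lowest located minimum, by 3.5 kcal/mol, both in electronic energy in the gas phase. Set against B3LYP-D3(BJ)/def2-SVP, ωB97X-D/6-311+G(d,p)//B3LYP-D3(BJ)/def2-SVP raises the barrier, counted from the reactant at its lowest located minimum, by 3.2 kcal/mol, both in electronic energy in the gas phase.

B: Where does the step lead?

A: The step shows a reaction energy in electronic energy between the minima at the two ends of the path at ωB97M-V/def2-TZVP//B3LYP-D3(BJ)/def2-SVP in the gas phase that comes to -38.5 kcal/mol. The path has a reaction energy in electronic energy between the minima at the two ends of the path at B3LYP-D3(BJ)/def2-SVP in the gas phase that comes to -36.1 kcal/mol.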